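Which of the four ring closures open to `C=CC(=C)CC` and `O=CCc1ccco1` comes with the lowest barrier?

In the labelled diene, `CC[C:7]([CH:1]=[CH2:8])=[CH2:3]`, the ethyl group sits on C7. That atom carries the methylene end C3 by a double bond and is joined to C1, whose own double bond leads to the second methylene end, C8. In the labelled aldehyde, `c1coc(C[CH:2]=[O:4])c1`, the carbonyl carbon C2 is double-bonded to O4 and carries a methylene group bearing the furan ring.

Either diene end can take either end of the carbonyl. The para pairing, drawn here for the exo path as `CC[C:7]([CH:1]=[CH2:8])=[CH2:3].c1coc(C[CH:2]=[O:4])c1>>CC[C:7]1=[CH:1][CH2:8][C@@H:2](Cc2ccco2)[O:4][CH2:3]1`, forms C8-C2 and C3-O4. The meta pairing, drawn here for the endo path as `CC[C:7]([CH:1]=[CH2:8])=[CH2:3].c1coc(C[CH:2]=[O:4])c1>>CC[C:7]1=[CH:1][CH2:8][O:4][C@@H:2](Cc2ccco2)[CH2:3]1`, forms C3-C2 and C8-O4. Each pairing comes as an endo and an exo path, which gives the four paths: exo para, endo para, endo meta and exo meta. In all four, C2-O4 drops to a single bond, C7-C3 drops to a single bond, C8-C1 drops to a single bond and C1-C7 rises to a double bond. The product is a six-membered ring containing O4.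

The forecaster reasoned that the carbonyl would be polarised, with C2 poor in electrons and O4 rich in them. It expected the ethyl group on C7 to raise the electron density most at C3. The forecaster argued that joining C3 to C2 would be the best-matched pairing, so both meta paths should lie below both para paths. The para pairing should mismatch the charges. The forecaster reasoned that the furan ring of an endo path would gain attractive contact with the diene, so endo should lie slightly below exo within each pairing.

The setting, unless another is named: electronic energy, ωB97M-V/def2-TZVP//B3LYP-D3(BJ)/def2-SVP, the gas phase, with a barrier measured from the separated molecules. Across the four paths, the blind forecast that the barriers would rise in the order the endo meta path, the exo meta path, the endo para path and the exo para path holds as far as the calculation tells them apart: in rising order of the barrier in electronic energy above the separated molecules at ωB97M-V/def2-TZVP//B3LYP-D3(BJ)/def2-SVP in the gas phase: the endo meta path, 22.6 kcal/mol; the endo para path, 23.9 kcal/mol, and the exo meta path, 24.0 kcal/mol, about the same; the exo para path, 25.8 kcal/mol.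

Next come the transition states, where the reacting atoms form a ring of six atoms. By bond order is meant the Wiberg bond order in the IAO basis, by charge the IAO charge, at B3LYP-D3(BJ)/def2-SVP. The para pairing shows lengths of 2.03 Å for C8-C2 and 2.08 Å for C3-O4 at the transition state of the endo para path, and then lengths of 2.07 Å for C8-C2 and 2.03 Å for C3-O4 at the transition state of the exo para path. The meta pairing shows lengths of 2.04 Å for C3-C2 and 2.06 Å for C8-O4 at the transition state of the endo meta path, and then lengths of 2.07 Å for C3-C2 and 2.05 Å for C8-O4 at the transition state of the exo meta path. The transition state is central in all four paths. The diene ends bonding to C2 appear as C8 with a charge of -0.29 e at the transition state of the endo para path and C3 with a charge of -0.30 e at the transition state of the endo meta path. The diene ends bonding to O4 appear as C3 with a charge of -0.14 e at the transition state of the endo para path and C8 with a charge of -0.13 e at the transition state of the endo meta path.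

Now the verdict on the two endo paths: the barrier in electronic energy above the separated molecules at ωB97M-V/def2-TZVP//B3LYP-D3(BJ)/def2-SVP in the gas phase of the endo meta path lies 1.3 kcal/mol below that of the endo para path. Of these two, the endo meta path is favoured over the endo para path, of the paths computed. The whole series covers a range of 3.2 kcal/mol between the lowest and the highest value of the barrier in electronic energy above the separated molecules at ωB97M-V/def2-TZVP//B3LYP-D3(BJ)/def2-SVP in the gas phase in the series. With the geometry's own functional, the endo meta path has a barrier of 16.7 kcal/mol in electronic energy above the separated molecules at B3LYP-D3(BJ)/def2-SVP in the gas phase on the endo meta path. The endo para path there has a barrier of 17.5 kcal/mol in electronic energy above the separated molecules at B3LYP-D3(BJ)/def2-SVP in the gas phase on the endo para path. For the closed rings, in rising order of the reaction energy in electronic energy between the separate, relaxed molecules of the two sides at ωB97M-V/def2-TZVP//B3LYP-D3(BJ)/def2-SVP in the gas phase: the endo meta path, -30.3 kcal/mol, and the exo meta path, -30.3 kcal/mol, and the exo para path, -29.5 kcal/mol, about the same; the endo para path, -28.3 kcal/mol.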